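Which bonds change in `[CH:2]#[N+:6][NH-:8].FC(F)(F)c1ccc(C[C:5]#[CH:1])cc1>>FC(F)(F)c1ccc(C[c:5]2[nH:8][n:6][cH:2][cH:1]2)cc1`, and how does its barrier compare between two kinds of calculation and within its class?

Two bonds have to be made, C2-C1 and N8-C5, and none has to be broken outright: C2-N6 and C1-C5, both triple as drawn, remain in the product as ring bonds. As drawn, from left to right, this step is a 1,3-dipolar cycloaddition of a nitrile imine to an alkyne.

One reactant, `[CH:2]#[N+:6][NH-:8]`, is a chain of three heavy atoms: C2 carries one hydrogen and is triply bonded to N6, N6 carries the formal positive charge and is singly bonded to N8, and N8 carries one hydrogen and the formal negative charge. The other reactant, `[CH:1]#[C:5]Cc1ccc(C(F)(F)F)cc1`, is a terminal alkyne: C1 carries one hydrogen, and C5 carries a methylene group that links the triple bond to a benzene ring. That ring bears a trifluoromethyl group para to the methylene group. The new bonds join the ends of the chain to the ends of the alkyne: C2, the carbon end, meets C1, the alkyne carbon with the hydrogen, and N8, the nitrogen end, meets C5, the alkyne carbon with the methylene group. The product, `FC(F)(F)c1ccc(C[c:5]2[cH:1][cH:2][n:6][nH:8]2)cc1`, has a new five-membered ring of three carbons and two nitrogens, in which C1, C2 and N8 each bear one hydrogen, C5 bears the methylene group, and neither nitrogen carries a formal charge.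

Geometries from B3LYP-D3(BJ)/def2-SVP; on them electronic energies in the gas phase, barriers from the complex of the two partners. This step's barrier is 11.6 kcal/mol at B3LYP/def2-SVP and 10.6 kcal/mol at B3LYP-D3(BJ)/def2-SVP: it moves by -1.0 kcal/mol. In its class the 121 steps computed alike have a median move of -1.9 kcal/mol; between -2.8 kcal/mol and 0.0 kcal/mol fall eight of ten moves: this step lies inside that span. For a next step computed alike, put the B3LYP-D3(BJ)/def2-SVP barrier at the B3LYP/def2-SVP barrier plus the class's median, allowance 1.9 kcal/mol: eight of ten or more of the counted steps lay inside. With no median added, this step's two barriers, 11.6 kcal/mol and 10.6 kcal/mol, are 1.0 kcal/mol apart; the sum with the median, 9.7 kcal/mol, is 0.9 kcal/mol off, within the allowance. None of the 121 steps counted is this step.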